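Notes to self on the hydrogen shift in `[OH:5][C:9]#[C:4][NH2:7]`, which ends at `[CH:9]([C-:4]=[NH2+:7])=[O:5]`.

What the drawings show. The reactant is a chain: an amino group N7 on C4, a triple bond from C4 to C9, and a hydroxyl group on C9, with O5 carrying H5. Both alkyne carbons bear a heteroatom and nothing else. In the product the former H5 sits on C9, O5 is drawn doubly bonded to C9, C4 carries a formal negative charge and N7 a formal positive one, and the link from C4 to N7 is drawn as a double bond.

Bond bookkeeping from that. C9-H5 forms. O5-H5 breaks. O5-C9 rises to a double bond. N7-C4 rises to a double bond. C9-C4 is drawn triple on the reactant side and single on the product side. H5 moves between two atoms that are bonded to each other. At the transition state H5, O5 and C9 make a three-membered ring. C4 and N7 stay outside that ring, and N7-C4 is a changing bond that lies outside it.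

Questions to carry along. Where do H5, O5 and C9 stand near the start of the stretch in which the bonds change, and what is the energy there? Where on the path does each of the two bonds to H5 reach the midpoint of its change? Where does the transition state lie? How high is the barrier? Is there any stop on the way?

Conventions, stated once: bond orders are Wiberg bond orders in the IAO basis; and unless something else is named, an energy here is an electronic energy at B3LYP-D3(BJ)/def2-SVP in the gas phase, and a barrier is counted from the minimum at the reactant end of the path.

Start at the reactant end and look at the two distances from H5, one to O5 and one to C9. 5% into the stretch of the path in which the bonds change, the electronic energy at B3LYP-D3(BJ)/def2-SVP in the gas phase stands at 18.7 kcal/mol above the minimum at the reactant end of the path; C9-H5 is 1.50 Å long (bond order 0.05), O5-H5 is 0.99 Å long (0.78).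

Next thing to watch is the middle of the stretch. Both lengths and both bond orders need reading side by side there. 51% into that stretch the energy stands at 47.4 kcal/mol; C9-H5 is 1.25 Å long (bond order 0.34), O5-H5 is 1.20 Å long (0.46).

Now the midpoints of the two bonds to H5, each on its own. For the bond being given up, O5-H5 reaches half of its change at 50% of the stretch of the path in which the bonds change. For the new one, C9-H5 reaches half of its change at 61% of that stretch.

Then the location of the top. On this scale the transition state lies at 68% of that stretch, and judged by how far the bond changes have come, the transition state is late. As for stops on the way, the path runs in one stage.

Last question, the height. The path's own top corresponds to a barrier in electronic energy above the minimum at the reactant end of the path at B3LYP-D3(BJ)/def2-SVP in the gas phase that comes to 50.9 kcal/mol. A single-point energy on the same geometries yields a barrier in electronic energy above the minimum at the reactant end of the path at ωB97M-V/def2-TZVP//B3LYP-D3(BJ)/def2-SVP in the gas phase that comes to 56.0 kcal/mol.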